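`CCOC(=O)[C:4]1=[CH:7][CH2:8][S:6](=O)(=O)[C@@H:1]1C`

In the ring of the reactant, S6 carries two oxygens and is bonded to two carbons: C1, which bears a methyl group, and C8, a methylene. C1 is joined to C4, which bears the ester group, and C4 is double-bonded to C7, the ring atom next to C8. The reaction as drawn is `CCOC(=O)[C:4]1=[CH:7][CH2:8][S:6](=O)(=O)[C@@H:1]1C>>CCOC(=O)/[C:4]([CH:7]=[CH2:8])=[CH:1]\C.O=[S:6]=O`. As drawn, from left to right, this step is a cheletropic loss of sulfur dioxide from a 3-sulfolene to a diene. Two bonds break, C8-S6 and C1-S6, and S6 leaves with both its oxygens. In the drawing, C7-C4 drops to a single bond, while C8-C7 and C4-C1 rise to double bonds.

From the structures one would expect C8-S6 and C1-S6 to break in one transition state, with a single energy maximum and no intermediate. The forecaster reasoned that ring openings of this kind would need strong heating, and it inferred the height of the barrier from that. The forecaster argued that C1-S6 should lengthen first because the methyl group on C1 would stabilise a partly broken bond and the new C4-C1 double bond would be conjugated with the ester group. The forecaster assumed that C8-S6 would be the stronger bond at the unsubstituted methylene and would follow in the same stage. The forecaster judged that the sulfur would still be bound to both carbons at the saddle point, so the transition state should sit roughly midway between reactant and fragments.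

The path itself comes next. Barriers are counted from the minimum at the reactant end of the path; unless something else is named they are given in electronic energy, in the gas phase, at B3LYP-D3(BJ)/def2-SVP. The bond orders are of Wiberg's kind, in the IAO basis.

Where does the transition state lie? The transition state lies at 47% of the stretch of the path in which the bonds change. The blind forecast that the transition state would be central holds: judged by how far the bond changes have come at the transition state, 56% on average (under 40% early, over 60% late), the transition state is central; the per cent of the stretch says where it lies on the way, which is another measure. For the two bonds to S6, at 47% of the stretch of the path in which the bonds change the electronic energy at B3LYP-D3(BJ)/def2-SVP in the gas phase is 20.0 kcal/mol above the minimum at the reactant end of the path, with C8-S6 at 2.38 Å (bond order 0.30), C1-S6 at 2.27 Å (0.36). The climb comes out as a 33.6 kcal/mol barrier in electronic energy above the minimum at the reactant end of the path at ωB97M-V/def2-TZVP//B3LYP-D3(BJ)/def2-SVP in the gas phase. Beside it stands a 20.0 kcal/mol barrier in electronic energy above the minimum at the reactant end of the path at B3LYP-D3(BJ)/def2-SVP in the gas phase. The blind forecast of 33.0 kcal/mol for the barrier in electronic energy above the minimum at the reactant end of the path at B3LYP-D3(BJ)/def2-SVP in the gas phase was 13.0 kcal/mol too high.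

Do C8-S6 and C1-S6 change together or one after the other? C8-S6 reaches half of its change at 42% of the stretch of the path in which the bonds change, and C1-S6 reaches half of its change at 46% of that stretch. On the sequence of the two bonds: the blind forecast that C1-S6 would change before C8-S6 along the path stays open: the calculation does not settle it. For the profile as a whole, the forecast that the path would run in one stage holds: along the path the bonds change in one stage.

Then, for the same two bonds to S6, at 76% of the stretch of the path in which the bonds change the electronic energy at B3LYP-D3(BJ)/def2-SVP in the gas phase is 13.7 kcal/mol above the minimum at the reactant end of the path, with C8-S6 at 2.77 Å (bond order 0.08), C1-S6 at 2.60 Å (0.12). The point at 76% of that stretch is not the path's end: its energy stands 11.2 kcal/mol above the minimum at the product end of the path. The step carries a reaction energy of 2.5 kcal/mol in electronic energy between the minima at the two ends of the path at B3LYP-D3(BJ)/def2-SVP in the gas phase. Oxidised sulfur needs a larger basis than def2-SVP. B3LYP-D3(BJ)/def2-SVP puts this step's reaction energy too low: on the same geometries ωB97M-V/def2-TZVP gives +14.7 kcal/mol.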